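What can be read off the drawing before any number is asked for? The reactant `C[C@H]1[CH2:1][N:2]1C=O` is a three-membered ring of two carbons and one nitrogen. The nitrogen N2 bears a formyl group. One ring carbon bears a methyl group. The other ring carbon, C1, is bonded to N2 and carries the hydrogen H1. In the product `C[C@H]1[CH-:1][NH+:2]1C=O` that hydrogen sits on nitrogen. C1-H1 breaks and N2-H1 forms. N2 ends with a formal positive charge and C1 with a formal negative one. The three reacting atoms, C1, N2 and H1, make up a ring of three in the transition state, and no second molecule takes part.

What would one expect from this alone? The forecaster reasoned that a hydrogen crossing between two atoms already joined to each other could not be shared well between them. It reasoned that the formyl group would make N2 a poor place for the hydrogen to land and that the negative carbon would have no substituent to help it. From the cost of the shift and the cost of the charged product, the forecaster expected a very high barrier. The forecaster concluded that the transition state should look like the product, with H1 largely off C1. It thought that C1-H1 would have to weaken considerably before the lone pair on N2 could take hold of the hydrogen. With one migrating atom and no resting place on the way, the forecaster expected a single passage over one transition state.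

Each of these needs checking, and two conventions have to be fixed for that. On bonding, charges are IAO charges and bond orders are Wiberg bond orders in the IAO basis. On energies, what follows is electronic energy at B3LYP-D3(BJ)/def2-SVP in the gas phase wherever nothing else is named, with each barrier counted from the minimum at the reactant end of the path.

Where do the atoms stand near the reactant end of the path, and what is the energy there? At this level, 6% into the stretch of the path in which the bonds change, the energy at B3LYP-D3(BJ)/def2-SVP stands at 46.8 kcal/mol; N2-H1 is 1.63 Å long (bond order 0.06), C1-H1 is 1.12 Å long (0.87).

The next thing to look at is H1 at the top of the profile, with its distances to C1 and to N2. The calculation gives this: 51% into that stretch the energy stands at 71.0 kcal/mol; N2-H1 is 1.18 Å long (bond order 0.51), C1-H1 is 1.41 Å long (0.38).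

Is that the place on the path that was foreseen? On the position, the blind forecast that the transition state would be late does not hold: the saddle point is central.

How high is the summit? The path's own level gives a barrier of 71.0 kcal/mol in electronic energy above the minimum at the reactant end of the path at B3LYP-D3(BJ)/def2-SVP in the gas phase, and a single-point check gives a barrier of 69.8 kcal/mol in electronic energy above the minimum at the reactant end of the path at ωB97M-V/def2-TZVP//B3LYP-D3(BJ)/def2-SVP in the gas phase. On the height, the blind forecast of 68.0 kcal/mol for the barrier in electronic energy above the minimum at the reactant end of the path at B3LYP-D3(BJ)/def2-SVP in the gas phase came out 3.0 kcal/mol too low.

Does the profile show anything besides this one summit? On its shape, the blind forecast that the path would run in one stage holds: the path runs in one stage.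

Which of the two bonds to H1 moves ahead of the other? On the sequence, the forecast that C1-H1 would change before N2-H1 along the path stays open: the calculation does not settle it.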